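`Fc1ccc(-c2nc3sc(Cl)cn3c2[CH:7]=[O:5])cc1.[IrH+:3]<-1<-2<-3<-45(<-[NH2:6]CC[N:1]5S(=O)(c5ccc(cc5)C)=O)<-[c-]5(C)[c]4([c]3([c]1(C)[c]52C)C)C`

Our organic partner is a chloro, fluorophenyl imidazothiazole aldehyde, and on the board we place its carbon C7 on the imidazole ring, beside the ring carbon bearing the fluorophenyl group, with the chlorine on the thiazole ring. Here is the step, from aldehyde and iridium amine hydride to alcohol and iridium amido complex: `Fc1ccc(-c2nc3sc(Cl)cn3c2[CH:7]=[O:5])cc1.[IrH+:3]<-1<-2<-3<-45(<-[NH2:6]CC[N:1]5S(=O)(c5ccc(cc5)C)=O)<-[c-]5(C)[c]4([c]3([c]1(C)[c]52C)C)C>>Fc1ccc(-c2nc3sc(Cl)cn3c2[CH2:7][OH:5])cc1.[Ir+:3]1<-2<-3<-4<-5([NH:6]CC[N:1]1S(=O)(=O)c1ccc(cc1)C)<-[c]1(C)[c]2([c]3(C)[c-]4([c]51C)C)C`. What happens here is the reduction of a carbonyl group by an iridium hydride and the amine bound beside it. The ligands on Ir3 at the start include pentamethylcyclopentadienyl and a tosylated ethylenediamine. We also read Ir3 bonded to H3 and to both nitrogens, with N1 bearing the tosyl group and N6 bearing H6. The energies and coordinates were produced by a neural network potential, OrbMol v2. By the drawing, C7-H3 and O5-H6 form, and Ir3-H3 and N6-H6 break. The whole is neutral, as the charges drawn on the metal and on its ring cancel. The two molecules lie together as a single complex at the start and at the end.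

The forecaster saw the structures, the type of step, the method and a remark on the start, but no number. The forecaster took the hydride on Ir3 to be rich, fed by the strongly donating methylated ring, and judged that the tosyl group on N1 drew density from the metal and left H6 on N6 fairly acidic. It pictured the start as a hydrogen-bonded pair with H6 already reaching toward O5, a prearranged complex that favoured a low barrier. Against that it set the electron-rich fused ring, whose bridgehead nitrogen pushed density into the carbonyl, dulled C7 as an electrophile and stood to lose conjugation on reduction, with the chloro and fluoroaryl groups only partly offsetting this and the crowded position beside the aryl group adding a little strain. It therefore settled on a modest barrier, above that of a simple aromatic aldehyde. It saw a concerted but asynchronous transfer, the hydride leading and the proton following as O5 gained charge, through a fairly late saddle in which Ir3-H3 had stretched only a little. For the overall energy it weighed the new carbon-hydrogen and oxygen-hydrogen bonds against the lost metal hydride, the lost conjugation and a metal left amido and electron-poor, eased by the amido nitrogen's donation to the metal and a hydrogen bond from the alcohol, and it committed to a slightly uphill result.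

Now we turn to the calculation. OrbMol v2 aims to copy ωB97M-V/def2-TZVPD, and a small network trained at this level on similar steps corrected its electronic energies. Zero-point energy is missing from the electronic energies, while a hydrogen moves in this step. Gas-phase electronic energy is meant, counted from the first minimum. We find a saddle point 17.2 kcal/mol above the start. Just one starting arrangement and conformer of the partners was followed. The forecast of 10.0 kcal/mol for the barrier ended up 7.2 kcal/mol too low. The second minimum sits 4.6 kcal/mol above the first, which leaves 12.6 kcal/mol for the reverse step. On end minus start the forecaster gave 2.0 kcal/mol, which is 2.6 kcal/mol too low.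

How far along is the hydride at the top? At the saddle point the hydride lies nearer to carbon than to the metal but still bridges both, and the proton is on the move. C7-H3 is 1.20 Å at the top of the barrier and 1.09 Å in the final form, and on C7-H3 in the transition state the forecaster named 1.55 Å, which is 0.35 Å too long. Ir3-H3 is 1.59 Å in the starting form and 1.94 Å at the top of the barrier, and on Ir3-H3 at the transition state the forecaster named 1.73 Å, which is 0.21 Å too short. The angle Ir3-H3-C7 measures 151° at the top of the barrier. Where does the proton stand? N6-H6 goes from 1.02 Å in the starting form to 1.16 Å at the top of the barrier. No length is given for O5-H6 in the transition structure, where the method is less certain. O5-H6 is 0.98 Å in the final form. We turn to the carbonyl next. O5-C7 is 1.34 Å at the top of the barrier, against 1.23 Å in the starting form and 1.42 Å in the final form. Last, we write down the nitrogens on the metal. In the starting form Ir3-N6 is 2.15 Å, at the top of the barrier 2.10 Å, in the final form 1.96 Å, and Ir3-N1 moves from 2.10 Å through 2.07 Å at the top of the barrier to 2.04 Å.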